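`Clc1ccc([N:3]=[N+:8]=[N-:1])cc1.CO/[CH:4]=[CH:5]/C`

The ring in which the bonds change has five atoms, N3, N8 and N1 of the azide chain and the alkene carbons C4 and C5, and the reaction as drawn is `Clc1ccc([N:3]=[N+:8]=[N-:1])cc1.CO/[CH:4]=[CH:5]/C>>CO[C@@H:4]1[N:1]=[N:8][N:3](c2ccc(Cl)cc2)[C@H:5]1C`. The step drawn here, read from left to right, is a 1,3-dipolar cycloaddition of an azide to an alkene. Partner A is `[N-:1]=[N+:8]=[N:3]c1ccc(Cl)cc1`, which bears N1, N3 and N8, and partner B is `C/[CH:5]=[CH:4]/OC`, which bears C4 and C5. In the drawing, N3 carries the chlorophenyl ring, with the chlorine opposite the azide on that ring. C4 carries the methoxy group, C5 carries the methyl group, and each of these two carbons keeps one hydrogen. Two bonds form, N3-C5 and N1-C4, so the chain and the alkene close into one ring with N8 between N1 and N3. Every atom of both partners stands in the product. N3-N8 drops to a single bond, and C5-C4 drops to a single bond as well. N1-N8 is drawn double on both sides.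

Several questions are open. Do the two new bonds grow at one pace? Does an intermediate lie between the two ends? Where on the way from the partners to the ring does the saddle point stand? Which partner supplies charge, and what does bending each one cost?

The distances come first. The saddle point has lengths of 2.16 Å for N3-C5 and 2.17 Å for N1-C4 at the transition state. The product ring contains N3-C5 measuring 1.47 Å at the product end of the path and N1-C4 measuring 1.49 Å. Charges are IAO charges and bond orders are Wiberg bond orders in the IAO basis, at B3LYP-D3(BJ)/def2-SVP. In these terms, the bond order of N3-C5 at the transition state, 0.31, and that of N1-C4, 0.34, are about the same. Measured against the change along the whole path, N3-C5 has made 33% of its change in bond order at the transition state, and N1-C4 has made 36% of its change in bond order. On average the two forming bonds stand at 34% of their change in bond order, and the saddle point is early. On the question of an intermediate, the path runs in one stage. The bonds inherited from the partners appear at the saddle point as N3-N8 with a bond order of 1.37 at the transition state, C5-C4 with a bond order of 1.45 and N1-N8 with a bond order of 2.06.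

Next comes the flow of charge between the two molecules. Partner B has given up 0.17 e of charge at the transition state, and partner A has taken up 0.17 e of charge at the transition state.

Energies enter at this point: what follows is free energy (harmonic, 1 atm) at ωB97M-V/def2-TZVP on geometries from B3LYP-D3(BJ)/def2-SVP in the gas phase, with each barrier counted from the complex of the two partners, wherever nothing else is named. Bending each partner into shape carries a price, and the electronic distortion energy of partner B at B3LYP-D3(BJ)/def2-SVP in the gas phase, 10.3 kcal/mol, is smaller than that of partner A, 24.1 kcal/mol. Once bent, the two partners meet with an electronic interaction energy of -18.8 kcal/mol between the two distorted partners at the transition state at B3LYP-D3(BJ)/def2-SVP in the gas phase.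

How high is the step from the complex? The calculation gives a barrier of 28.5 kcal/mol above the complex of the two partners, in free energy (harmonic, 1 atm) at ωB97M-V/def2-TZVP//B3LYP-D3(BJ)/def2-SVP in the gas phase. Turning to a continuum medium, the barrier, counted from the separated molecules, moves by 0.6 kcal/mol on the way from the gas phase into the SMD (solvation model based on density) continuum model of acetonitrile, at B3LYP-D3(BJ)/def2-SVP, in electronic energy: the two values count as about the same. The path finishes at the product ring, with a reaction energy of -20.9 kcal/mol between the minima at the two ends of the path, in free energy (harmonic, 1 atm) at ωB97M-V/def2-TZVP//B3LYP-D3(BJ)/def2-SVP in the gas phase.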